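Read the step as drawn, `CC(=O)/[CH:7]=[CH:6]/[CH2:8][O:3][C:1](C(F)(F)F)=[NH:4]>>CC(=O)[C@@H:7]([CH:6]=[CH2:8])[NH:4][C:1](C(F)(F)F)=[O:3]`, from the left. The carbonyl group sits on C7, one end of the double bond C6-C7. The other end, C6, is joined to the methylene carbon C8, and C8 carries O3. O3 is bonded to C1, which bears the trifluoromethyl group and a double bond to N4, and N4 carries one hydrogen. On the right, N4 stands on C7, the carbonyl group is still there, and C1 with its trifluoromethyl group now sits between N4 and O3. The step drawn here, read from left to right, is a [3,3]-sigmatropic rearrangement of an allylic imidate to an amide (the Overman type).

As drawn, N4-C7 forms and O3-C8 breaks. In the same step C1-O3 rises to a double bond, C8-C6 rises to a double bond, N4-C1 drops to a single bond and C6-C7 drops to a single bond. At the transition state the calculation has the reacting atoms in a ring of six atoms, in a chair. The carbonyl group on C7 is s-trans there, with its oxygen on the side of its bond to C7 away from the double bond C6-C7. What the drawing leaves open is how these changes run along the path.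

Energies and bond orders come next. Unless something else is named, barriers are counted from the minimum at the reactant end of the path and given in electronic energy, in the gas phase, at B3LYP-D3(BJ)/def2-SVP. Bond orders are Wiberg bond orders in the IAO basis. The atoms to watch are N4 and C7, and O3 and C8. In the calculation, at 2% of the stretch of the path in which the bonds change, the electronic energy at B3LYP-D3(BJ)/def2-SVP in the gas phase is 17.5 kcal/mol above the minimum at the reactant end of the path, with N4-C7 at 2.54 Å (bond order 0.04), O3-C8 at 1.52 Å (0.83).

With those four atoms in view, the next matter is the saddle point. Where does the transition state lie? 42% of the stretch of the path in which the bonds change lies before the transition state. The climb to it comes out as a 31.9 kcal/mol barrier at B3LYP-D3(BJ)/def2-SVP in the gas phase, in electronic energy, above the minimum at the reactant end of the path. Beside that stands a 37.3 kcal/mol barrier at ωB97M-V/def2-TZVP//B3LYP-D3(BJ)/def2-SVP in the gas phase, in electronic energy, above the minimum at the reactant end of the path. How far have the bond changes come there? Judged by how far the bond changes have come at the transition state, 46% on average (under 40% early, over 60% late), the transition state is central; the per cent of the stretch says where it lies on the way, which is another measure.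

Two of the bonds stand out in the drawing: N4-C7, which forms, and O3-C8, which breaks. Do these two change together or one after the other? Along the path O3-C8 changes before N4-C7. Which of the two stands further along at the transition state? O3-C8 is further along than N4-C7 at the transition state. Taken bond by bond, O3-C8 is half changed at 34% of the stretch of the path in which the bonds change, and N4-C7 is half changed at 57% of that stretch. The path has a single stage.

Now N4 and C7 once more, then O3 and C8. On the computed path, at 99% of the stretch of the path in which the bonds change, the electronic energy at B3LYP-D3(BJ)/def2-SVP in the gas phase is 7.7 kcal/mol above the minimum at the reactant end of the path, with N4-C7 at 1.53 Å (bond order 0.90), O3-C8 at 2.56 Å (0.02). At 99% of that stretch the path is not yet at its end: the energy there lies 26.2 kcal/mol above the minimum at the product end of the path. The calculation gives a -18.5 kcal/mol reaction energy at B3LYP-D3(BJ)/def2-SVP in the gas phase, in electronic energy, between the minima at the two ends of the path.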